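Read off the step as drawn, `C[N:2](O)[CH:9](N)/[CH:1]=[N:3]\O>>C[N:2](O)[CH:1]1[N:3](O)[CH:9]1N`, the reacting atoms carry these groups: C9 bears a hydrogen, an amino group and N2, and N2 in turn bears a methyl and a hydroxy group; C1, the neighbour of C9, bears a hydrogen and is double-bonded to N3, and N3 bears a hydroxy group, which makes this end of the chain an oxime. Steps of two public data sets, computed anew, with the same pattern of forming, breaking and order-changing bonds between the same elements make up its class. The reactant is an open chain with no ring and no formal charge. In it, C9 is the carbon with two nitrogens attached, and C1 has one. Its three carbons, three nitrogens and two oxygens all reappear in the product, and each hydrogen stays on the atom that carries it in the drawing, so the two species are isomers. Four bonds among N2, C1, C9 and N3 change in the step. C9-N2 breaks. N2-C1 forms, and N2 thereby stands on C1 in place of C9. C9-N3 forms as well. C1-N3 drops to a single bond. At the saddle point the reacting atoms form a ring of four atoms. N2 keeps its methyl and hydroxy groups, and the bond between the two carbons remains a single bond on both sides. New in the product is a three-membered ring, an aziridine made up of C1, N3 and C9, with the hydroxy group on its nitrogen; each ring carbon now bears two nitrogens, C1 having N2 and N3, and C9 having the amino nitrogen and N3. The geometries come from B3LYP-D3(BJ)/def2-SVP; the barriers, electronic energies in the gas phase, count from the minimum at the reactant end of the path. This step's barrier is 64.2 kcal/mol at B3LYP/def2-SVP and 64.5 kcal/mol at B3LYP-D3(BJ)/def2-SVP: it moves by +0.3 kcal/mol. In its class, 101 steps computed alike, the same change comes to -0.6 kcal/mol in the median and to between -1.7 kcal/mol and +0.2 kcal/mol in eight of ten: this step lies over the upper end of that span. A next step of this class computed alike: its barrier at B3LYP/def2-SVP plus the class's median, give or take 1.1 kcal/mol, is what to expect at B3LYP-D3(BJ)/def2-SVP: it held in eight of ten or more of these steps. This step's own sum, 63.6 kcal/mol, misses its barrier at B3LYP-D3(BJ)/def2-SVP by 0.9 kcal/mol: within the allowance; the allowance is the longer of the span's two sides, so a step beyond the span's nearer end can still lie within the allowance; taken as it is, the barrier at B3LYP/def2-SVP misses that at B3LYP-D3(BJ)/def2-SVP by 0.3 kcal/mol; this step is one of the 101 steps counted.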